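`CC[CH:2]=[C:3]=O.FC(F)(F)c1cccc([CH:8]=[O:9])c1`

Bonds to make and change, by label: C2-C8 forms, C3-O9 forms, C2-C3 drops to a single bond, and C8-O9 drops to a single bond. The two molecules join with every atom kept, and nothing leaves.

Partner one is ethylketene, `CC[CH:2]=[C:3]=O`. C2 is its terminal carbon, carrying one hydrogen and the ethyl group, which hangs on C2 by its methylene end. C3 is the central ketene carbon. It has no hydrogen, and its other double bond goes to the unlabelled ketene oxygen.

Partner two is a substituted benzaldehyde, `FC(F)(F)c1cccc([CH:8]=[O:9])c1`. C8 is the aldehyde carbon, carrying one hydrogen and the aromatic ring. O9 is the aldehyde oxygen, bonded to C8 alone. The trifluoromethyl group stands on the aromatic ring, meta to the aldehyde group: one ring carbon lies between the carbon that bears C8 and the carbon that bears the trifluoromethyl group. That group is on neither reacting atom, nor on a neighbour of one.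

The product is `CC[C@H:2]1[C:3](=O)[O:9][C@@H:8]1c1cccc(C(F)(F)F)c1`, a cyclic ester built on a four-membered ring with one ring oxygen. Going round that ring, the atoms run C2, C3, O9, C8 and back to C2. C3 is now the ester carbonyl carbon, and the former ketene oxygen stays on it, outside the ring, as the carbonyl oxygen. O9 is the ring oxygen. The ethyl group stays on C2, beside the carbonyl carbon, and C2 keeps its hydrogen. The aromatic ring stays on C8, beside O9, and C8 keeps its hydrogen too. The trifluoromethyl group ends up where it began, meta on that aromatic ring, now outside the four-membered ring. C2 and C8 are adjacent ring carbons, and both are drawn as stereocentres.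

As drawn, this reaction is a [2+2] cycloaddition of a ketene with a carbonyl compound to a beta-lactone; a card of that class is counted over 40 such reactions that we have computed ourselves, each with a path that joins its two ends; all of them pair a monosubstituted ketene with an aromatic aldehyde. Energies are electronic energies at ωB97M-V/def2-TZVP//B3LYP-D3(BJ)/def2-SVP in the gas phase; a barrier counts from the separated molecules. On the card the middle eight tenths of the barriers run from 12.4 kcal/mol to 24.0 kcal/mol, around a median of 19.0 kcal/mol. As an estimate for a member left out, the median of the others has a mean absolute error of 3.7 kcal/mol; for 30% of the members it lies within two kcal/mol. This reaction's own estimate, made without it, is 19.0 kcal/mol. The calculation gives a barrier of 22.7 kcal/mol. Among the card's barriers this one lies inside the span that holds eight of ten. The estimate is 3.7 kcal/mol too low; this miss is about as large as the card's mean error, 3.7 kcal/mol. At the saddle point, for C2-C8 eight of ten of the card's reactions have 2.45 Å to 2.60 Å, the card estimates 2.54 Å, and the calculation gives 2.55 Å; for C3-O9 eight of ten of the card's reactions have 1.62 Å to 1.78 Å, the card estimates 1.70 Å, and the calculation gives 1.63 Å. As judged by how far its bonds have changed, the saddle point is central.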